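The forecaster saw the drawn reaction, `C[C:5](C)=[N:8]/[C:9](N)=[C:7](/C)O>>C[C:5]1(C)[N:8]2[C:9]1(N)[C:7]2(C)O`, along with the list of bonds that change, the level and the medium. Every number of the calculation stayed hidden from it. The structures themselves carry a good deal of information. In the open chain C5 carries two methyl groups and a double bond to N8. N8 is joined by a single bond to C9, which bears an amino group and a double bond to C7, and C7 carries a methyl group and a hydroxy group. On the product side C9-C5 and C7-N8 are new bonds, while C9-C7 and C5-N8 drop to a single bond. C9-N8 is then the edge shared by two three-membered rings.

The forecaster reasoned that an open conjugated chain would pay dearly for becoming two fused three-membered rings. The forecaster argued that both double bonds would be lost and that only two new single bonds would replace them. The step should therefore be strongly uphill. The forecaster pictured a distorted, diradical-like passage with the two ends pinching together unevenly. The forecaster judged that the methyl, amino and hydroxy groups would help only modestly. The forecaster concluded that the cost of reshaping the chain would decide the height of the barrier. The transition state should then be late, with both new bonds already well developed. The forecaster expected C9-C5 to be the shorter new bond at that point because it joins the more substituted centres. The forecaster expected C7-N8 to stay somewhat longer.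

The energy of the step comes first. Barriers are counted from the minimum at the reactant end of the path; unless something else is named they are given in electronic energy, in the gas phase, at ωB97M-V/def2-TZVP//B3LYP-D3(BJ)/def2-SVP. For the whole step the calculation gives a reaction energy of 18.4 kcal/mol in electronic energy between the minima at the two ends of the path at ωB97M-V/def2-TZVP//B3LYP-D3(BJ)/def2-SVP in the gas phase. The climb to the saddle point comes out as a barrier of 55.8 kcal/mol in electronic energy above the minimum at the reactant end of the path at ωB97M-V/def2-TZVP//B3LYP-D3(BJ)/def2-SVP in the gas phase. The blind forecast of 60.0 kcal/mol for the barrier in electronic energy above the minimum at the reactant end of the path at ωB97M-V/def2-TZVP//B3LYP-D3(BJ)/def2-SVP in the gas phase came out 4.2 kcal/mol too high.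

Next comes the geometry of that saddle point. The optimised structure has a C9-C5 distance of 1.60 Å at the transition state, and the same bond ends with a C9-C5 distance of 1.48 Å at the product end of the path. The blind forecast of 1.98 Å for C9-C5 at the transition state came out 0.38 Å too long. Between the atoms of the other new bond the path passes through a C7-N8 distance of 2.36 Å and ends with a C7-N8 distance of 1.47 Å at the product end of the path. The blind forecast of 2.20 Å for C7-N8 at the transition state came out 0.16 Å too short.

How far has each bond come? The charges are IAO charges and the bond orders are of Wiberg's kind, in the IAO basis, at B3LYP-D3(BJ)/def2-SVP. The two new bonds show C9-C5 with a bond order of 0.73 at the transition state and C7-N8 with a bond order of 0.32. The bonds of the old chain show C9-C7 with a bond order of 1.21, C9-N8 with a bond order of 0.88 and C5-N8 with a bond order of 1.17. The charges belong beside those of the reactant. N8 goes from -0.28 e on N8 at the reactant end of the path to -0.49 e on N8 at the transition state. C9 has 0.09 e on C9 at the reactant end of the path and then 0.15 e on C9 at the transition state. C7 has 0.22 e on C7 at the reactant end of the path and then 0.29 e on C7 at the transition state. C9-C5 stands at 75% of its change in bond order, while C7-N8 stands at 33% of its change in bond order. On average the two forming bonds stand at 54% of their change in bond order. On the position of the saddle point along the path, the blind forecast that the transition state would be late does not hold: this is a central transition state.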